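`COC(OC)[C-:9]([C:2](C)=[CH2:3])[N+:1](C)=[CH2:7]`

What does swapping one group on C9 do to a ring closure that makes just one new bond? Here is the dimethoxymethyl case, as drawn: `COC(OC)[C-:9]([C:2](C)=[CH2:3])[N+:1](C)=[CH2:7]>>COC(OC)[C:9]1=[C:2](C)[CH2:3][CH2:7][N:1]1C`. Read it with me. C9 carries the formal negative charge and N1 the positive one, while C7 and C3 are the two methylene ends. C7-C3 forms, and a ring closes through C9, C2 and N1. What else changes in the drawing? C2-C3 drops to a single bond, N1-C7 drops to a single bond, and C9-C2 rises to a double bond.

Now make the change: put a 4-bromophenyl group on C9 in place of the dimethoxymethyl group, and you have `[CH2:3]=[C:2](C)[C-:9](c1ccc(Br)cc1)[N+:1](=[CH2:7])C`. Nothing else differs. Where does the new group sit? It stands on C9, which takes on no new partner in this step. C9 is bonded to C2 and N1, and those two atoms carry the ends of the new bond. Two questions are open for you. How high is the barrier with each group on C9? And what does the transition state look like in each member?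

Take the energies. Throughout, unless something else is named, barriers are counted from the reactant at its lowest located minimum and given in electronic energy, in the gas phase, at ωB97M-V/def2-TZVP//B3LYP-D3(BJ)/def2-SVP. In the calculation, from the dimethoxymethyl member to the 4-bromophenyl member the barrier in electronic energy above the reactant at its lowest located minimum at ωB97M-V/def2-TZVP//B3LYP-D3(BJ)/def2-SVP in the gas phase goes up by 2.8 kcal/mol, from 7.1 kcal/mol to 9.9 kcal/mol.

Now look at the two transition states. The bond to ask about is the one the drawing marks as forming, C7-C3. You need a measure for it: by bond order is meant the Wiberg bond order in the IAO basis, at B3LYP-D3(BJ)/def2-SVP. How far has C7-C3 come with each group on C9? The share of its change in bond order that C7-C3 has made at the transition state of the dimethoxymethyl member, 31%, and that at the transition state of the 4-bromophenyl member, 28%, are about the same. And where does that put the saddle point on the path? The transition state is early in both members.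

Where does the step end, once the ring stands? In the calculation, the reaction energy in electronic energy between the reactant and the product, each at its lowest located minimum at ωB97M-V/def2-TZVP//B3LYP-D3(BJ)/def2-SVP in the gas phase for the dimethoxymethyl member, -49.6 kcal/mol, is higher than that for the 4-bromophenyl member, -50.9 kcal/mol. Now set a second pair of barriers beside the ones you have met: the barrier in electronic energy above the reactant at its lowest located minimum at B3LYP-D3(BJ)/def2-SVP in the gas phase for the 4-bromophenyl member, 11.1 kcal/mol, is higher than that for the dimethoxymethyl member, 7.5 kcal/mol.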